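What happens, bond by bond, when this bridged bicycle gives up dinitrogen, and how high is the barrier? Let us take it slowly, beginning with the drawing.

Here is the step as drawn: `CC1=C(C=O)[C@H:6]2[N:8]=[N:3][C@:2]1(C)[N:7]=[N:5]2>>Cc1c(C=O)[cH:6][n:8][n:3][c:2]1C.[N:5]#[N:7]`. Look at the groups around the reacting atoms. C2 carries a methyl group and has no hydrogen. C6 carries a hydrogen, and its carbon neighbour in the ring bears the aldehyde group. C2 and C6 are the two bridgeheads, joined by three bridges: a carbon-carbon double bond, the azo unit of N3 and N8, and the azo unit of N5 and N7. The bonds that must break are C2-N7 and N5-C6, so N5 and N7 leave as dinitrogen. What stays behind is a six-membered ring with two adjacent nitrogens. The step drawn here, read from left to right, is a retro-Diels-Alder loss of dinitrogen from the bicyclic adduct of an azine and an alkyne.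

What should one expect from these structures? The forecaster reasoned that the release of so stable a small molecule and the full conjugation of the new ring would drive the step. It guessed a value for the barrier from that payoff. It reasoned that so strongly exothermic a step should have an early transition state. The forecaster judged that C2-N7 would be the weaker bond, since C2 would tolerate partial radical or cationic character more easily than C6. It expected C2-N7 to lengthen first, with N5-C6 following slightly behind. It expected both cleavages to overlap in one continuous motion through a single transition state.

Now we can turn to the calculation. Throughout, the level is B3LYP-D3(BJ)/def2-SVP in the gas phase, the energies are given in electronic energy and a barrier is counted from the minimum at the reactant end of the path, unless something else is named. The bond orders are of Wiberg's kind, in the IAO basis.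

Keep your eye on C2-N7 and N5-C6, the two bonds that break. At 15% of the stretch of the path in which the bonds change, the electronic energy at B3LYP-D3(BJ)/def2-SVP in the gas phase is 1.3 kcal/mol above the minimum at the reactant end of the path, with C2-N7 at 1.71 Å (bond order 0.67), N5-C6 at 1.67 Å (0.71).

Where does the transition state lie? 15% of the stretch of the path in which the bonds change lies before the transition state.

How far have the bonds come at that point? The blind forecast that the transition state would be early holds: judged by how far the bond changes have come at the transition state, 24% on average (under 40% early, over 60% late), the transition state is early; the per cent of the stretch says where it lies on the way, which is another measure.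

Do C2-N7 and N5-C6 change one after the other? The blind forecast that C2-N7 would change before N5-C6 along the path does not hold: along the path C2-N7 and N5-C6 change together. C2-N7 and N5-C6 are about equally far along at the transition state. C2-N7 has made half of its change by 32% of the stretch of the path in which the bonds change, and N5-C6 has made half of its change by 33% of that stretch.

Next, the shape of the whole profile. The blind forecast that the path would run in one stage holds: the path has a single stage.

How high is the climb? The calculation gives a 2.1 kcal/mol barrier at ωB97M-V/def2-TZVP//B3LYP-D3(BJ)/def2-SVP in the gas phase, in electronic energy, above the minimum at the reactant end of the path. Beside it stands a 1.3 kcal/mol barrier at B3LYP-D3(BJ)/def2-SVP in the gas phase, in electronic energy, above the minimum at the reactant end of the path. The blind forecast of 15.0 kcal/mol for the barrier in electronic energy above the minimum at the reactant end of the path at B3LYP-D3(BJ)/def2-SVP in the gas phase came out 13.7 kcal/mol too high.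

Now take C2-N7 and N5-C6 once more, on the other side of the barrier. At 99% of the stretch of the path in which the bonds change, the electronic energy at B3LYP-D3(BJ)/def2-SVP in the gas phase is 41.9 kcal/mol below the minimum at the reactant end of the path, with C2-N7 at 2.44 Å (bond order 0.05), N5-C6 at 2.47 Å (0.05). At 99% of that stretch the path is not yet at its end: the energy there lies 16.6 kcal/mol above the minimum at the product end of the path. The step has a -58.5 kcal/mol reaction energy at B3LYP-D3(BJ)/def2-SVP in the gas phase, in electronic energy, between the minima at the two ends of the path.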